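I start with what is drawn. The reactant is `[CH2:6]=[CH:2][CH2:7][S:5][C:9](=[CH2:1])c1cc(F)cc(F)c1`. C9 carries the difluorophenyl ring, the methylene end C1 and the sulfur S5. S5 holds an allyl group through C7, which runs on over C2 to the terminal C6. The product is `[CH2:7]=[CH:2][CH2:6][CH2:1][C:9](=[S:5])c1cc(F)cc(F)c1`. C1-C6 forms. S5-C7 breaks. C9-S5 rises to a double bond, and so does C7-C2. C1-C9 drops to a single bond, as does C2-C6. The reacting atoms form a ring of six at the transition state, and its shape is a boat.

What would one expect from the structures alone? The forecaster reasoned that sulfur's long, weak link to carbon should make the cleavage cheap. It reasoned that the aryl ring would be conjugated on both sides and should not tip the balance. The forecaster thought the new thiocarbonyl pi bond weak, so the driving force was expected to be mild. The forecaster argued that a boat should suffer from eclipsing and should cost more than a chair.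

Now I need a convention: energies are given in electronic energy at ωB97M-V/def2-TZVP//B3LYP-D3(BJ)/def2-SVP in the gas phase, unless something else is named, and a barrier is counted from the reactant at its lowest located minimum. For the climb to the saddle point I get a barrier of 32.3 kcal/mol in electronic energy above the reactant at its lowest located minimum at ωB97M-V/def2-TZVP//B3LYP-D3(BJ)/def2-SVP in the gas phase. On that height, the blind forecast of 29.0 kcal/mol for the barrier in electronic energy above the reactant at its lowest located minimum at ωB97M-V/def2-TZVP//B3LYP-D3(BJ)/def2-SVP in the gas phase was 3.3 kcal/mol too low. The two sides of the reaction are separated by a reaction energy of -1.3 kcal/mol in electronic energy between the separate, relaxed molecules of the two sides at ωB97M-V/def2-TZVP//B3LYP-D3(BJ)/def2-SVP in the gas phase. The blind forecast of -8.0 kcal/mol for the reaction energy in electronic energy between the separate, relaxed molecules of the two sides at ωB97M-V/def2-TZVP//B3LYP-D3(BJ)/def2-SVP in the gas phase was 6.7 kcal/mol too low.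

Next I change the kind of energy. Zero-point energy comes in: going from electronic energy to electronic energy with zero-point energy at B3LYP-D3(BJ)/def2-SVP in the gas phase moves the barrier, counted from the reactant at its lowest located minimum, by 0.4 kcal/mol, which counts as about the same. The enthalpy of activation is the enthalpy of the saddle point minus that of the reactant, thermal terms included. Here it is a barrier of 31.4 kcal/mol in enthalpy above the reactant at its lowest located minimum at ωB97M-V/def2-TZVP//B3LYP-D3(BJ)/def2-SVP in the gas phase. The next kind yields a barrier of 32.7 kcal/mol in free energy (harmonic, 1 atm) above the reactant at its lowest located minimum at ωB97M-V/def2-TZVP//B3LYP-D3(BJ)/def2-SVP in the gas phase. Treating the low modes differently, I find a barrier of 32.5 kcal/mol in free energy (low modes after Grimme, 1 atm) above the reactant at its lowest located minimum at ωB97M-V/def2-TZVP//B3LYP-D3(BJ)/def2-SVP in the gas phase. With the other standard state I have a barrier of 32.7 kcal/mol in free energy (harmonic, 1 M) above the reactant at its lowest located minimum at ωB97M-V/def2-TZVP//B3LYP-D3(BJ)/def2-SVP in the gas phase.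

Then the level. On the geometries optimised at B3LYP-D3(BJ)/def2-SVP, the saddle point's and those of the minima on both sides, the barrier in electronic energy above the reactant at its lowest located minimum in the gas phase comes to 24.3 kcal/mol at B3LYP-D3(BJ)/def2-SVP, 24.7 kcal/mol at B3LYP/6-31G(d), 28.6 kcal/mol at M06-2X/6-31G(d) and 32.3 kcal/mol at ωB97M-V/def2-TZVP. One shift I note: set against B3LYP-D3(BJ)/def2-SVP, M06-2X/6-31G(d)//B3LYP-D3(BJ)/def2-SVP raises the barrier, counted from the reactant at its lowest located minimum, by 4.3 kcal/mol, both in electronic energy in the gas phase. Another: set against B3LYP-D3(BJ)/def2-SVP, B3LYP/6-31G(d)//B3LYP-D3(BJ)/def2-SVP moves the barrier, counted from the reactant at its lowest located minimum, by 0.4 kcal/mol, which counts as about the same, both in electronic energy in the gas phase.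

Solvent closes the list. Going from the gas phase to the SMD (solvation model based on density) continuum model of toluene at B3LYP-D3(BJ)/def2-SVP, in electronic energy, lowers the barrier, counted from the reactant at its lowest located minimum, by 1.2 kcal/mol. Going from the gas phase to the SMD (solvation model based on density) continuum model of acetonitrile at B3LYP-D3(BJ)/def2-SVP, in electronic energy, lowers the barrier, counted from the reactant at its lowest located minimum, by 2.0 kcal/mol.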